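`Fc1ccccc1/[CH:4]=[CH:2]\[O:5][CH2:3][C:6]#[CH:7]`

One group separates the two reactants, the aryl group on C4: `Fc1ccccc1/[CH:4]=[CH:2]\[O:5][CH2:3][C:6]#[CH:7]` carries a 2-fluorophenyl group there, and `Clc1ccc(/[CH:4]=[CH:2]\[O:5][CH2:3][C:6]#[CH:7])cc1` carries a 4-chlorophenyl group. Everything else is the same chain: C4 double-bonded to C2, C2 joined to O5, O5 to C3, C3 to C6, and C6 triple-bonded to C7. For the 2-fluorophenyl member, the step reads `Fc1ccccc1/[CH:4]=[CH:2]\[O:5][CH2:3][C:6]#[CH:7]>>Fc1ccccc1[C@H:4]([CH:7]=[C:6]=[CH2:3])[CH:2]=[O:5]`. C4-C7 forms and O5-C3 breaks. C2-O5 rises to a double bond, C3-C6 rises to a double bond, C6-C7 drops to a double bond, and C4-C2 drops to a single bond. At the transition state the reacting atoms form a ring of six atoms, and C4 is one of them. The varied group therefore sits directly on an atom that gains a bond.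

Two things have to be known. Does the swap of group reach the barrier at all? And does it alter the balance between the forming and the breaking bond? The barrier comes first. What follows is electronic energy at ωB97M-V/def2-TZVP on geometries from B3LYP-D3(BJ)/def2-SVP in the gas phase wherever nothing else is named, with each barrier counted from the minimum at the reactant end of the path. Going from the 2-fluorophenyl member to the 4-chlorophenyl member raises the barrier in electronic energy above the minimum at the reactant end of the path at ωB97M-V/def2-TZVP//B3LYP-D3(BJ)/def2-SVP in the gas phase by 1.2 kcal/mol, from 32.3 kcal/mol to 33.5 kcal/mol.

A barrier is one number for a whole step, and the two transition states still have to be examined one at a time. How far has each bond changed there? Bond orders are Wiberg bond orders in the IAO basis and charges are IAO charges, at B3LYP-D3(BJ)/def2-SVP. The bond to ask about is C4-C7, on the atom that carries the varied group, set against O5-C3. In the calculation, at the transition state of the 2-fluorophenyl member, C4-C7 is less advanced than O5-C3. Put the same question to the other member, and at the transition state of the 4-chlorophenyl member, O5-C3 is further along than C4-C7.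

Where on the path do these saddle points stand? The transition state is early in both members. Is there any gap between the members in the mean progress of the two bonds, in the charges on the reacting atoms, or in how evenly the bonds change? The two members are about the same in the mean share of their change in bond order that the two forming and breaking bonds have made, the charge on C4, the charge on O5, the charge on C3, the charge on C7 and the synchronicity, all at the transition state.

Where does the step end? The reaction energy in electronic energy between the minima at the two ends of the path at ωB97M-V/def2-TZVP//B3LYP-D3(BJ)/def2-SVP in the gas phase for the 2-fluorophenyl member, -19.2 kcal/mol, and that for the 4-chlorophenyl member, -18.9 kcal/mol, are about the same.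

One check remains: how far do the barriers hang on the level of theory? Beside the figures above stand a barrier for the 2-fluorophenyl member of 26.9 kcal/mol in electronic energy above the minimum at the reactant end of the path at B3LYP-D3(BJ)/def2-SVP in the gas phase and a barrier for the 4-chlorophenyl member of 27.7 kcal/mol in electronic energy above the minimum at the reactant end of the path at B3LYP-D3(BJ)/def2-SVP in the gas phase.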